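Step notes, structures first. In `[CH:7]#[N+:5][NH-:4]` the carbon end C7 carries a single hydrogen and the nitrogen end N4 carries a single hydrogen; N5 between them has the formal plus charge and N4 the formal minus. In `C=CC[CH:6]=[CH2:9]` C9 is a methylene end with no substituent, and C6 carries an allyl group. The second double bond of that allyl group is untouched in the drawn product `C=CC[C@@H:6]1[CH:7]=[N:5][NH:4][CH2:9]1`. C7-C6 and N4-C9 form, which closes a five-membered ring, C7-N5 drops to a double bond, and C6-C9 drops to a single bond. The allyl group stays on C6, the ring carbon next to C7.

As drawn, from left to right, this step is a 1,3-dipolar cycloaddition of a nitrile imine to an alkene.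

The forecaster reasoned that a dipole with no substituents should be very reactive toward this alkene. It thought that C7 would prefer the unsubstituted C9, so that joining C6 should carry a small electronic penalty. It expected that penalty to add to the barrier of an alkene with no allyl group. The forecaster reasoned that two pi bonds would give way to two sigma bonds and an isolated carbon-nitrogen double bond. It expected a strongly downhill step, since one of those pi bonds would belong to a high-energy dipole with separated charges.

Now the energies. Unless something else is named, an energy here is an electronic energy at ωB97M-V/def2-TZVP on geometries from B3LYP-D3(BJ)/def2-SVP in the gas phase, and a barrier is counted from the separated molecules. The calculation gives a barrier of 9.0 kcal/mol in electronic energy above the separated molecules at ωB97M-V/def2-TZVP//B3LYP-D3(BJ)/def2-SVP in the gas phase. The blind forecast of 12.0 kcal/mol for the barrier in electronic energy above the separated molecules at ωB97M-V/def2-TZVP//B3LYP-D3(BJ)/def2-SVP in the gas phase came out 3.0 kcal/mol too high.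

Across the whole step the computed value is a -67.8 kcal/mol reaction energy in electronic energy between the separate, relaxed molecules of the two sides at ωB97M-V/def2-TZVP//B3LYP-D3(BJ)/def2-SVP in the gas phase. For this overall energy change, the blind forecast of -55.0 kcal/mol for the reaction energy in electronic energy between the separate, relaxed molecules of the two sides at ωB97M-V/def2-TZVP//B3LYP-D3(BJ)/def2-SVP in the gas phase came out 12.8 kcal/mol too high.

Next, the choice of method. The barrier in electronic energy above the separated molecules in the gas phase, always with the saddle point and the minima on both sides as optimised at B3LYP-D3(BJ)/def2-SVP, comes to 5.7 kcal/mol at B3LYP-D3(BJ)/def2-SVP, 7.7 kcal/mol at B3LYP-D3(BJ)/def2-TZVP, 10.0 kcal/mol at M06-2X/def2-TZVP, 8.6 kcal/mol at ωB97X-D/6-311+G(d,p) and 9.0 kcal/mol at ωB97M-V/def2-TZVP. Same functional, other basis set: in electronic energy in the gas phase, the change from B3LYP-D3(BJ)/def2-SVP to B3LYP-D3(BJ)/def2-TZVP//B3LYP-D3(BJ)/def2-SVP raises the barrier, counted from the separated molecules, by 2.0 kcal/mol. Swapping functional and basis set gives the remaining two entries. For the first of them, in electronic energy in the gas phase, the change from B3LYP-D3(BJ)/def2-SVP to M06-2X/def2-TZVP//B3LYP-D3(BJ)/def2-SVP raises the barrier, counted from the separated molecules, by 4.4 kcal/mol. And for the second, in electronic energy in the gas phase, the change from B3LYP-D3(BJ)/def2-SVP to ωB97X-D/6-311+G(d,p)//B3LYP-D3(BJ)/def2-SVP raises the barrier, counted from the separated molecules, by 3.0 kcal/mol.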